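The reactant `C1C[C@H:3]([C:2]#[N:8])N1` is a four-membered ring that holds one nitrogen atom. C3 is a ring carbon and a stereocentre. It is bonded to the ring nitrogen, to a ring methylene group, to one hydrogen and to C2. C2 is the carbon of a cyano group, and N8 is the nitrogen at the outer end of that group, joined to C2 by a triple bond.

In the product `C1C[C@H:3]([N+:8]#[C-:2])N1` the same ring is still there, and the two-atom group has turned round. N8 is now the atom attached to C3 and carries a formal positive charge, while C2 sits at the outer end with a formal negative charge. The triple bond between C2 and N8 is drawn on both sides of the arrow.

Two bonds change. C2-C3 breaks. N8-C3 forms. The atoms C3, C2 and N8 are the reacting atoms, and at the transition state they make up a ring of three atoms.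

Three things are open. Do the two bonds change side by side or one after the other? Where in the stretch of bond change does the transition state lie? How high is the barrier?

Two conventions are needed to follow the path. On the bonds, bond orders are Wiberg bond orders in the IAO basis. On the energies, the level is B3LYP-D3(BJ)/def2-SVP in the gas phase and the energies are given in electronic energy, unless something else is named; a barrier is counted from the minimum at the reactant end of the path.

The place to begin is the reactant end of the stretch, with an eye on the distance from C3 to each atom of the cyano group. The calculation gives a point there: at 2% of the stretch of the path in which the bonds change the electronic energy at B3LYP-D3(BJ)/def2-SVP in the gas phase is 21.5 kcal/mol above the minimum at the reactant end of the path, with N8-C3 at 2.53 Å (bond order 0.03), C2-C3 at 1.64 Å (0.90).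

Next comes the question of sequence for the two bonds at C3. The calculation finds that along the path N8-C3 lags behind C2-C3.

How is that spread over the stretch? For the bond to carbon, C2-C3 reaches half of its change at 25% of the stretch of the path in which the bonds change. For the bond to nitrogen, N8-C3 reaches half of its change at 75% of that stretch.

Where does the top of the path stand between these two marks? According to the calculation, the transition state lies at 45% of that stretch.

Beyond the top, the thing to watch is how N8 stands to C3 and what remains between C2 and C3. The calculation gives a point on the product side: at 74% of the stretch of the path in which the bonds change the electronic energy at B3LYP-D3(BJ)/def2-SVP in the gas phase is 44.9 kcal/mol above the minimum at the reactant end of the path, with N8-C3 at 1.90 Å (bond order 0.48), C2-C3 at 2.41 Å (0.12).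

What remains is the height of the climb. For the turning of the cyano group on C3 the calculation gives a 51.0 kcal/mol barrier in electronic energy above the minimum at the reactant end of the path at B3LYP-D3(BJ)/def2-SVP in the gas phase. On the same geometries a second calculation gives a 49.0 kcal/mol barrier in electronic energy above the minimum at the reactant end of the path at ωB97M-V/def2-TZVP//B3LYP-D3(BJ)/def2-SVP in the gas phase.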